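The bonds to be made in `Clc1ccc([CH:7]=[N+:5]=[N-:3])cc1.C[C:8]#[C:4]c1ccco1>>C[C:8]1=[C:4](c2ccco2)[N:3]=[N:5][C@@H:7]1c1ccc(Cl)cc1` are C7-C8 and N3-C4. C7 is the diazo carbon, carrying the chlorophenyl ring and one hydrogen, and N3 is the terminal nitrogen of the diazo group. On the alkyne, C4 carries the furan ring and C8 carries the methyl group. Nothing has to break outright. C7-N5 drops to a single bond, and C8-C4 goes from a triple to a double bond. The two new bonds close a ring of five atoms: C7, C8, C4, N3 and N5. As drawn, from left to right, this step is a 1,3-dipolar cycloaddition of a diazo compound to an alkyne.

Before I quote a barrier for this step to a colleague, I want to know which level it belongs to. How high is the climb to the saddle point? How much does that figure differ between levels? And what does the whole step come to in energy?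

The saddle point and the minima on both sides were optimised at B3LYP-D3(BJ)/def2-SVP, and every other level here is a single point on those structures. Energies are given in electronic energy at B3LYP-D3(BJ)/def2-SVP in the gas phase and a barrier is counted from the separated molecules, unless something else is named. The geometry's own level shows a 14.2 kcal/mol barrier in electronic energy above the separated molecules at B3LYP-D3(BJ)/def2-SVP in the gas phase. With the basis set changed, the calculation has a 16.6 kcal/mol barrier in electronic energy above the separated molecules at B3LYP-D3(BJ)/def2-TZVP//B3LYP-D3(BJ)/def2-SVP in the gas phase. A third level keeps that basis set and swaps the functional, and there the step shows a 19.8 kcal/mol barrier in electronic energy above the separated molecules at M06-2X/def2-TZVP//B3LYP-D3(BJ)/def2-SVP in the gas phase.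

Now the whole step, from the two starting molecules to the finished ring. The geometry's own level has a reaction energy that comes to -50.4 kcal/mol in electronic energy between the separate, relaxed molecules of the two sides at B3LYP-D3(BJ)/def2-SVP in the gas phase. The second level has a reaction energy that comes to -45.2 kcal/mol in electronic energy between the separate, relaxed molecules of the two sides at B3LYP-D3(BJ)/def2-TZVP//B3LYP-D3(BJ)/def2-SVP in the gas phase. The third level reports a reaction energy that comes to -48.0 kcal/mol in electronic energy between the separate, relaxed molecules of the two sides at M06-2X/def2-TZVP//B3LYP-D3(BJ)/def2-SVP in the gas phase.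

Back to the barrier, and to the gap between each level and the one that supplied the structures, taken in the same order. For the second level, from B3LYP-D3(BJ)/def2-SVP to B3LYP-D3(BJ)/def2-TZVP//B3LYP-D3(BJ)/def2-SVP the barrier, counted from the separated molecules, rises by 2.4 kcal/mol; both barriers are in electronic energy in the gas phase. For the third level, from B3LYP-D3(BJ)/def2-SVP to M06-2X/def2-TZVP//B3LYP-D3(BJ)/def2-SVP the barrier, counted from the separated molecules, rises by 5.6 kcal/mol; both barriers are in electronic energy in the gas phase.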